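`Br[C:3]#[N+:8][O-:1].CCO[C:6](C)=[CH2:9]`

The ring in which the bonds change has five atoms at the transition state, C3, N8, O1, C9 and C6, and they come from the two molecules of `Br[C:3]#[N+:8][O-:1].CCO[C:6](C)=[CH2:9]>>CCO[C@@:6]1(C)[C:3](Br)=[N:8][O:1][CH2:9]1`.

On the left, C3 carries the bromine and is joined to N8, and N8 is joined to O1. In the other molecule, C6 carries the ethoxy group and a methyl group, and C9 is the methylene end. Two bonds form, C3-C6 and O1-C9, so the two molecules become one ring. C6-C9 drops to a single bond, and C3-N8 drops from a triple to a double bond. The step drawn here, read from left to right, is a 1,3-dipolar cycloaddition of a nitrile oxide to an alkene.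

As a synthetic chemist, I read every barrier in a paper as a barrier at some level. Here the saddle point and the minima on both sides were optimised at B3LYP-D3(BJ)/def2-SVP, and each other level is a single-point energy on those geometries. How far does the barrier of this one saddle point differ from level to level? And what does each level give for the whole reaction? Unless something else is named, barriers are counted from the separated molecules and given in electronic energy, in the gas phase, at B3LYP-D3(BJ)/def2-SVP.

Two of the other levels share one basis set, and they come first. Set against B3LYP-D3(BJ)/def2-SVP, B3LYP-D3(BJ)/6-31G(d)//B3LYP-D3(BJ)/def2-SVP lowers the barrier, counted from the separated molecules, by 3.6 kcal/mol; both barriers are in electronic energy in the gas phase. Set against B3LYP-D3(BJ)/def2-SVP, M06-2X/6-31G(d)//B3LYP-D3(BJ)/def2-SVP raises the barrier, counted from the separated molecules, by 3.5 kcal/mol; both barriers are in electronic energy in the gas phase.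

The next level keeps the basis set of the geometry's own level. Set against B3LYP-D3(BJ)/def2-SVP, PBE0-D3(BJ)/def2-SVP//B3LYP-D3(BJ)/def2-SVP raises the barrier, counted from the separated molecules, by 1.4 kcal/mol; both barriers are in electronic energy in the gas phase.

The remaining two levels share a third basis set. Set against B3LYP-D3(BJ)/def2-SVP, ωB97M-V/def2-TZVP//B3LYP-D3(BJ)/def2-SVP raises the barrier, counted from the separated molecules, by 6.4 kcal/mol; both barriers are in electronic energy in the gas phase. Set against B3LYP-D3(BJ)/def2-SVP, ωB97X-D/def2-TZVP//B3LYP-D3(BJ)/def2-SVP raises the barrier, counted from the separated molecules, by 8.6 kcal/mol; both barriers are in electronic energy in the gas phase.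

Now for the barriers themselves, which a reader meets in a paper as plain values: the barrier in electronic energy above the separated molecules in the gas phase, always with the saddle point and the minima on both sides as optimised at B3LYP-D3(BJ)/def2-SVP, comes to 10.6 kcal/mol at B3LYP-D3(BJ)/def2-SVP, 7.0 kcal/mol at B3LYP-D3(BJ)/6-31G(d), 14.1 kcal/mol at M06-2X/6-31G(d), 12.0 kcal/mol at PBE0-D3(BJ)/def2-SVP, 17.0 kcal/mol at ωB97M-V/def2-TZVP and 19.2 kcal/mol at ωB97X-D/def2-TZVP.

The other end of the path is the ring as drawn, `CCO[C@]1(C)CON=C1Br`, set against the two starting molecules. The calculation has a reaction energy of -44.6 kcal/mol between the separate, relaxed molecules of the two sides, in electronic energy at B3LYP-D3(BJ)/def2-SVP in the gas phase. Next come a reaction energy of -50.9 kcal/mol between the separate, relaxed molecules of the two sides, in electronic energy at B3LYP-D3(BJ)/6-31G(d)//B3LYP-D3(BJ)/def2-SVP in the gas phase and a reaction energy of -56.7 kcal/mol between the separate, relaxed molecules of the two sides, in electronic energy at M06-2X/6-31G(d)//B3LYP-D3(BJ)/def2-SVP in the gas phase. After those stands a reaction energy of -50.2 kcal/mol between the separate, relaxed molecules of the two sides, in electronic energy at PBE0-D3(BJ)/def2-SVP//B3LYP-D3(BJ)/def2-SVP in the gas phase. The final pair is a reaction energy of -51.9 kcal/mol between the separate, relaxed molecules of the two sides, in electronic energy at ωB97M-V/def2-TZVP//B3LYP-D3(BJ)/def2-SVP in the gas phase and a reaction energy of -46.2 kcal/mol between the separate, relaxed molecules of the two sides, in electronic energy at ωB97X-D/def2-TZVP//B3LYP-D3(BJ)/def2-SVP in the gas phase.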